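Which orientation of the cycloaddition of `N#CCN=[N+]=[N-]` to `C#COC` has the lower barrier, and by how much?

Start from the structures as drawn. In `N#CC[N:6]=[N+:9]=[N-:2]` the cyanomethyl group sits on N6, N9 is the central nitrogen, and N2 is the terminal nitrogen with no substituent. In `CO[C:8]#[CH:5]` the methoxy group sits on C8 of the triple bond, and C5 carries a hydrogen.

Two orientations are open. On the substituted carbon at substituted nitrogen path, `N#CC[N:6]=[N+:9]=[N-:2].CO[C:8]#[CH:5]>>CO[c:8]1[n:6](CC#N)[n:9][n:2][cH:5]1`, the new bonds are N6-C8 and N2-C5, and the product is `COc1cnnn1CC#N`, with the methoxy carbon next to the ring nitrogen that carries the cyanomethyl group. On the substituted carbon at terminal nitrogen path, `N#CC[N:6]=[N+:9]=[N-:2].CO[C:8]#[CH:5]>>CO[c:8]1[n:2][n:9][n:6](CC#N)[cH:5]1`, the new bonds are N6-C5 and N2-C8, and the product is `CO[c:8]1[cH:5][n:6](CC#N)[n:9][n:2]1`, with the methoxy carbon next to the unsubstituted ring nitrogen N2. Each product holds a ring of five atoms. The two paths differ in the pairing of the same four atoms.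

The forecaster reasoned that the methoxy group would donate strongly into the triple bond. It reasoned that C5 would then carry the larger share of the occupied pi density and that C8 would be the more electrophilic end. The forecaster reasoned that the cyanomethyl group would lower the empty orbitals of the azide. The forecaster expected that the filled pi system of the alkyne and the empty pi system of the azide would govern the reaction. In the forecaster's view that empty orbital would be concentrated on N2, and N6 would be the more nucleophilic end. The forecaster expected that C5 would bond to N2 and that C8 would bond to N6. The forecaster judged that the rival pairing would put the nucleophilic N6 on the electron-rich C5 and that this mismatch would raise its barrier. The forecaster expected that the substituted carbon at substituted nitrogen path would have the lower barrier. It also guessed a size for the gap between the two barriers.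

Energies are given in electronic energy at ωB97M-V/def2-TZVP//B3LYP-D3(BJ)/def2-SVP in the gas phase, unless something else is named, and a barrier is counted from the separated molecules. The blind forecast that the substituted carbon at substituted nitrogen path would have the lower barrier holds: the barrier in electronic energy above the separated molecules at ωB97M-V/def2-TZVP//B3LYP-D3(BJ)/def2-SVP in the gas phase on the substituted carbon at substituted nitrogen path, 16.6 kcal/mol, is lower than that on the substituted carbon at terminal nitrogen path, 21.3 kcal/mol. On the size of the gap, the blind forecast of 2.5 kcal/mol for the gap by which the substituted carbon at substituted nitrogen path would lie below the other, both barriers taken in electronic energy above the separated molecules at ωB97M-V/def2-TZVP//B3LYP-D3(BJ)/def2-SVP in the gas phase, came out 2.2 kcal/mol too small.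

Between the two transition states, the barrier in electronic energy above the separated molecules at ωB97M-V/def2-TZVP//B3LYP-D3(BJ)/def2-SVP in the gas phase of the substituted carbon at terminal nitrogen path lies 4.7 kcal/mol above that of the substituted carbon at substituted nitrogen path. The substituted carbon at substituted nitrogen path is favoured over the substituted carbon at terminal nitrogen path, of the paths computed. Beside these stands one further pair of barriers: the barrier in electronic energy above the separated molecules at B3LYP-D3(BJ)/def2-SVP in the gas phase on the substituted carbon at substituted nitrogen path, 11.4 kcal/mol, is lower than that on the substituted carbon at terminal nitrogen path, 14.6 kcal/mol. The products lie at the other end of each path, and the reaction energy in electronic energy between the separate, relaxed molecules of the two sides at ωB97M-V/def2-TZVP//B3LYP-D3(BJ)/def2-SVP in the gas phase on the substituted carbon at substituted nitrogen path, -80.9 kcal/mol, and that on the substituted carbon at terminal nitrogen path, -81.8 kcal/mol, are about the same.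

Now the transition states themselves. For these, the charges are IAO charges and the bond orders are of Wiberg's kind, in the IAO basis, at B3LYP-D3(BJ)/def2-SVP. N6-C8 has covered 21% of the way to its product bond order at the transition state of the substituted carbon at substituted nitrogen path, and N2-C5 has covered 19% of the way to its product bond order. N6-C8 and N2-C5 are about equally far along at the transition state of the substituted carbon at substituted nitrogen path. On the rival path, N6-C5 has covered 21% of the way to its product bond order at the transition state of the substituted carbon at terminal nitrogen path, and N2-C8 has covered 19% of the way to its product bond order. At the transition state of the substituted carbon at terminal nitrogen path, N6-C5 and N2-C8 are about equally far along. Over the pair, the transition state is early in both paths.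

The azide ends come next. The charge on N6 at the transition state of the substituted carbon at substituted nitrogen path, -0.20 e, and that at the transition state of the substituted carbon at terminal nitrogen path, -0.20 e, are about the same. At the terminal nitrogen, the charge on N2 at the transition state of the substituted carbon at terminal nitrogen path, -0.16 e, is more negative than that at the transition state of the substituted carbon at substituted nitrogen path, -0.11 e. The alkyne carbons of one transition state show C8 with a charge of 0.17 e at the transition state of the substituted carbon at substituted nitrogen path and C5 with a charge of -0.34 e. Those of the other show C8 with a charge of 0.13 e at the transition state of the substituted carbon at terminal nitrogen path and C5 with a charge of -0.28 e.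

Does the charge on N2 at the transition state go along with the barrier?

In this pair the lower barrier in electronic energy above the separated molecules at ωB97M-V/def2-TZVP//B3LYP-D3(BJ)/def2-SVP in the gas phase goes with the less negative charge on N2 at the transition state.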